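`[Rh+2:2]<-1<-2<-3<-4(<-[n:3]5nc6N(CCn6c(c5-c5[cH:4]ccs5)=O)c5ccc(Cl)c(Cl)c5)([O:6]C(=[O:5])C(C)(C)C)<-[cH]5[cH]1[cH-]2[cH]4[cH]35>>[Rh+2:2]1<-2<-3<-4<-5(<-[cH-]6[cH]2[cH]5[cH]3[cH]46)(<-[O:6]=C(C(C)(C)C)[OH:5])<-[n:3]2c(-c3[c:4]1ccs3)c(n1c(n2)N(c2ccc(Cl)c(c2)Cl)CC1)=O`

Start at the far end of this drawing, at the benzene ring with its chlorines. Walk in through the ring nitrogen it carries, cross the ethylene bridge, and you enter a fused ring holding a carbonyl and N3. On the ring carbon bonded to N3 hangs a thiophene, and its C4 carries H4. From N3 you step onto Rh2. What sits on the metal? The ligands on Rh2 at the start include cyclopentadienyl and pivalate. Arrows mark ligand atoms that lend electrons to the metal, and arrows from neighbouring carbons stand together for one side-on hold. The drawing omits it, but at the start C4 is in contact with Rh2. What happens in this step? The change drawn is a metalation of an aromatic carbon by rhodium, with the proton passed to a bound carboxylate. In the drawing Rh2-C4 and H4-O5 form while C4-H4 breaks. Coordinates and energies were obtained with the neural network potential OrbMol v2. Opening the carboxylate chelate comes before this step and is not in the barrier. Only this step of the cycle was calculated.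

The forecaster had a note on the starting form, the drawing and the kind of step, and no number. It read the contact at C4 as a pre-organised, agostic-like start, with O5, the free oxygen of the pivalate, as the internal base, and it added no penalty for rearranging the ligands. It judged the thiophene electron-rich, its carbon-hydrogen bond activated by a cationic, electrophilic metal, and it saw little strain in the new metallacycle through the nitrogen and thiophene carbons. The bare cyclopentadienyl ring, it reasoned, donated less than a permethylated one and left the metal more electrophilic and less crowded, while the strongly basic pivalate should pull the proton readily; against that, the stabilisation of the agostic start would be lost at the saddle, and it settled on a moderate barrier. It pictured pivalic acid staying on the metal through its carbonyl oxygen, with a strong metal-aryl bond offsetting the lost anionic donor, and it called the step mildly downhill. For the saddle it imagined a fairly synchronous passage, with the metal-carbon bond almost formed, the carbon-hydrogen bond well stretched and the proton roughly midway to O5.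

Now you open the calculation. Where does the metal go? Rh2-C4 moves from 2.47 Å through 2.18 Å at the top of the barrier to 2.03 Å. The forecast of 2.15 Å for Rh2-C4 at the saddle lay 0.03 Å too short. And the proton? In the starting form C4-H4 is 1.08 Å, at the top of the barrier 1.28 Å. For C4-H4 at the saddle point the guess stood at 1.36 Å, 0.08 Å too long. H4-O5 moves from 1.38 Å at the top of the barrier to 0.98 Å in the final form. The angle C4-H4-O5 measures 166° at the top of the barrier. What about the oxygen that stays on the metal? In the starting form Rh2-O6 is 2.03 Å, at the top of the barrier 2.06 Å, in the final form 2.13 Å. The angle O6-Rh2-C4 measures 99° at the top of the barrier. At the top of the barrier the angle N3-Rh2-C4 is 77°, in the final form 78°.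

How tall is the climb? OrbMol v2 was fitted to ωB97M-V/def2-TZVPD; a small network taught at this level on similar steps corrected the electronic energies. The whole is a cation with one charge, taken without a counterion. Values are gas-phase electronic energy, measured from the starting form. The calculation gives an activation barrier of 5.2 kcal/mol. One starting conformer underlies the barrier. On the barrier the forecaster offered 13.0 kcal/mol, which is 7.8 kcal/mol too high. And where does the step end? The second minimum sits 15.7 kcal/mol below the first. For the end minus the start the guess came to -4.0 kcal/mol, 11.7 kcal/mol too high. Zero-point energy is missing from the electronic energies, and a hydrogen moves in this step.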